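`C/[N+:6]([O-:3])=[CH:8]/C1CC1.CS[C:5]#[C:7]C>>CS[C:5]1=[C:7](C)[O:3][N:6](C)[C@H:8]1C1CC1`

`C/[N+:6]([O-:3])=[CH:8]/C1CC1.C[C:7]#[C:5]CO>>C[N:6]1[O:3][C:7](C)=[C:5](CO)[C@@H:8]1C1CC1`

As drawn, from left to right, either reaction is a 1,3-dipolar cycloaddition of a nitrone to an alkyne.

Same in both: the nitrone, with N6 double-bonded to C8, O3 as its oxide oxygen on N6, and a methyl group on N6 as well. C8 holds one hydrogen and a cyclopropyl ring. Same too: the alkyne's C5-C7 triple bond, with a methyl group on C7. Two bonds form, alike in both reactions: C8-C5 closes from the nitrone carbon to one alkyne carbon, and O3-C7 closes from the oxide oxygen to the other. No bond breaks as drawn. C8-N6 drops to a single bond, and C5-C7 drops to a double bond. The one change is the group on C5. The methylthio member has a sulfur bonded straight to C5, and that sulfur carries a methyl group. The hydroxymethyl member has a methylene carbon on C5, and that carbon carries a hydroxyl group. Either way, the group stands on an atom that is an end of the new C8-C5 bond. Each product is a five-membered ring running O3, N6, C8, C5, C7, with a double bond between C5 and C7 and the changed group still on C5.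

Both members' barriers are counted from the separated molecules; the geometries come from B3LYP-D3(BJ)/def2-SVP for both kinds of energy, the harmonic frequencies from the same level; the numbers compared are barriers at B3LYP-D3(BJ)/def2-SVP in the gas phase; which barrier is the lower is said only for gaps over 1.0 kcal/mol; the free energies are for 298.15 K, each molecule taken as an ideal gas at 1 atm; at the saddle point the two molecules move as one: of two molecules' translation and rotation only one molecule's is left, and the free energy counts that loss where the electronic energy does not. In electronic energy the calculation gives 6.4 kcal/mol for the methylthio member and 8.9 kcal/mol for the hydroxymethyl member; the gap is 2.5 kcal/mol, and the lower barrier is the methylthio member's. The barriers in free energy are 21.4 kcal/mol for the methylthio member and 24.4 kcal/mol for the hydroxymethyl member; the methylthio member's is the lower by 3.0 kcal/mol. With the change of the kind of energy the methylthio member's barrier moves by +15.0 kcal/mol and the hydroxymethyl member's by +15.5 kcal/mol; taken as the hydroxymethyl member's barrier less the methylthio member's, the gap is +2.5 kcal/mol in electronic energy and +3.0 kcal/mol in free energy, a move of 0.5 kcal/mol. Over 332 counted pairs, made of 337 reactions of this class, the same change of the kind of energy moves a barrier by 13.5 kcal/mol in the median and a pair's gap by 0.4 kcal/mol, sizes without sign; eight of ten gaps move by 0.9 kcal/mol or less; among the 222 pairs with a called gap in electronic energy the order is the same in free energy for 196, the other way round for none and too close to call for 26; this pair is one of those counted. Turning to a further pair of the class, take the gap in electronic energy as the estimate of the gap in free energy, usually to within 0.9 kcal/mol; a single barrier is another matter: its median move, 13.5 kcal/mol, is at least twice the gap's, 0.4 kcal/mol; these numbers are on the change of the kind of energy alone, not on how true the harmonic treatment is. Here the gap moves by 0.5 kcal/mol, which is within the allowance of 0.9 kcal/mol; the order of the two holds, with the methylthio member the lower in electronic energy as in free energy.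

How often such an estimate holds was counted on some computed cases of the class; for further cases it may hold less often.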